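For the step `C[CH:2]=[N+:4]=[N-:7].C[C:9](C)=[CH:5]C1OCCO1>>C[C@H:2]1[N:4]=[N:7][C@@H:5](C2OCCO2)[C:9]1(C)C`, how long are the two forming bonds at the transition state, what kind of transition state is it, and how high is the barrier?

On seeing the structures the forecaster thought that the diazo compound would add across the carbon-carbon double bond in one concerted event. The step drawn here, read from left to right, is a 1,3-dipolar cycloaddition of a diazo compound to an alkene. Partner A is `C[CH:2]=[N+:4]=[N-:7]`, which bears C2, N4 and N7, and partner B is `C[C:9](C)=[CH:5]C1OCCO1`, which bears C5 and C9.

The structures show what has to happen. In partner A the chain runs from C2 through N4 to N7, and C2 bears one methyl group. In partner B the double bond joins C9 to C5. C9 bears two methyl groups, and C5 bears a hydrogen and the ring with two oxygen atoms. Two bonds form, C2-C9 and N7-C5. C9-C5 drops to a single bond, and C2-N4 drops to a single bond as well. A new five-membered ring closes in the product.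

The forecaster reasoned that an alkene without an activating group would give no strong orbital match. That reasoning would put the barrier toward the upper end. The forecaster also expected a penalty from the three methyl groups around the new C2-C9 bond, and that penalty should push the barrier up further. The forecaster reasoned that N7 would reach C5 more easily than C2 would reach C9. It expected N7-C5 to be the more advanced of the two forming bonds and C2-C9 to stay long. Both distances should lie well above their final values. The forecaster concluded that a strongly exothermic step paying such a penalty would have a central transition state.

Now the calculation, beginning with the geometry. The saddle point has a single imaginary frequency of 459i cm-1, and its reacting atoms form a ring of five atoms. The path has a single stage.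

The new carbon-carbon bond comes first in this answer. The optimised structure has a C2-C9 distance of 2.28 Å at the transition state. The forecast of 2.45 Å for C2-C9 turned out 0.17 Å too long.

The new bond to nitrogen is the next question. The same structure has an N7-C5 distance of 2.28 Å. The forecast of 2.20 Å for N7-C5 turned out 0.08 Å too short, which counts as a hit.

For scale, the closed ring has a C2-C9 distance of 1.56 Å at the product end of the path and an N7-C5 distance of 1.48 Å.

How far have the bonds come at the saddle point? Charges are IAO charges and bond orders are Wiberg bond orders in the IAO basis, at B3LYP-D3(BJ)/def2-SVP. The bond order of C2-C9 at the transition state, 0.34, and that of N7-C5, 0.29, are about the same. The bonds inside the two partners stand at an N4-N7 bond order of 2.27 at the transition state, a C2-N4 bond order of 1.27 and a C9-C5 bond order of 1.52. C2-C9 has made 35% of its change in bond order, and N7-C5 has made 30% of its change in bond order. On average the two forming bonds stand at 32% of their change in bond order. The blind forecast that the transition state would be central does not hold: the transition state is early.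

The flow of electrons between the partners is the next matter. The gap from the HOMO of partner A to the LUMO of partner B at B3LYP-D3(BJ)/def2-SVP, 5.9 eV, is larger than the gap from the HOMO of partner B to the LUMO of partner A at B3LYP-D3(BJ)/def2-SVP, 5.5 eV. At the saddle point partner A has given up 0.08 e of charge at the transition state, and partner B has taken up 0.08 e of charge at the transition state. On the diazo carbon the calculation has C2 with a charge of -0.23 e at the reactant end of the path and C2 with a charge of -0.12 e at the transition state. On the terminal nitrogen it has N7 with a charge of -0.19 e at the reactant end of the path and N7 with a charge of -0.11 e at the transition state.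

That leaves the energies. Energies are given in electronic energy at ωB97M-V/def2-TZVP//B3LYP-D3(BJ)/def2-SVP in the gas phase and a barrier is counted from the separated molecules, unless something else is named. The step as a whole comes with a reaction energy that comes to -41.2 kcal/mol in electronic energy between the separate, relaxed molecules of the two sides at ωB97M-V/def2-TZVP//B3LYP-D3(BJ)/def2-SVP in the gas phase. For the climb to the saddle point, keeping the structures of the saddle point and of the minima on both sides as B3LYP-D3(BJ)/def2-SVP gave them, the barrier in electronic energy above the separated molecules in the gas phase is 10.5 kcal/mol at B3LYP-D3(BJ)/def2-SVP, 15.7 kcal/mol at ωB97X-D/6-311+G(d,p), 13.9 kcal/mol at ωB97X-D/def2-SVP, 18.6 kcal/mol at ωB97X-D/def2-TZVP and 15.7 kcal/mol at ωB97M-V/def2-TZVP. The blind forecast of 21.0 kcal/mol for the barrier in electronic energy above the separated molecules at ωB97M-V/def2-TZVP//B3LYP-D3(BJ)/def2-SVP in the gas phase turned out 5.3 kcal/mol too high.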